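Bonds first, straight off the drawing `C[CH:1]=[N+:5]=[N-:2].C[C:4](C1CCCC1)=[CH2:3]>>C[C@@H:1]1[N:5]=[N:2][C@:4](C)(C2CCCC2)[CH2:3]1`: C1-C3 and N2-C4 have to be made. In the same step, C1-N5 drops to a single bond and C3-C4 drops to a single bond. C1 carries a methyl group and one hydrogen. C3 is the methylene end of the alkene, and C4 carries a methyl group and the cyclopentyl ring. In the product as drawn, C1, N5, N2, C4 and C3 make up a ring of five atoms, and C1 and C4 are both stereocentres.

The step drawn here, read from left to right, is a 1,3-dipolar cycloaddition of a diazo compound to an alkene.

Two questions are open for anyone planning around this step. How high is the pass between the two starting molecules and that ring? And when a colleague quotes "the barrier", how much does the figure depend on the kind of energy behind it?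

We need a starting figure before we can compare anything. Unless something else is named, an energy here is an electronic energy at ωB97M-V/def2-TZVP on geometries from B3LYP-D3(BJ)/def2-SVP in the gas phase and a barrier is counted from the separated molecules. On that footing the saddle point sits at a barrier of 14.8 kcal/mol at ωB97M-V/def2-TZVP//B3LYP-D3(BJ)/def2-SVP in the gas phase, in electronic energy, above the separated molecules.

Now keep the same saddle point and change only the bookkeeping, one term at a time. Zero-point energy is the vibrational energy that a molecule keeps even at absolute zero. Counting it gives a barrier of 16.2 kcal/mol at ωB97M-V/def2-TZVP//B3LYP-D3(BJ)/def2-SVP in the gas phase, in electronic energy with zero-point energy, above the separated molecules. Going from electronic energy to electronic energy with zero-point energy at B3LYP-D3(BJ)/def2-SVP in the gas phase raises the barrier, counted from the separated molecules, by 1.4 kcal/mol.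

Enthalpy is the next term on the list, and the calculation has a barrier of 15.5 kcal/mol at ωB97M-V/def2-TZVP//B3LYP-D3(BJ)/def2-SVP in the gas phase, in enthalpy, above the separated molecules. Going from electronic energy to enthalpy at B3LYP-D3(BJ)/def2-SVP in the gas phase moves the barrier, counted from the separated molecules, by 0.7 kcal/mol: the two values count as about the same.

Then comes the figure many chemists reach for when they plan a reaction, the free energy. Here we find a barrier of 29.4 kcal/mol at ωB97M-V/def2-TZVP//B3LYP-D3(BJ)/def2-SVP in the gas phase, in free energy (harmonic, 1 atm), above the separated molecules. Going from electronic energy to free energy (harmonic, 1 atm) at B3LYP-D3(BJ)/def2-SVP in the gas phase raises the barrier, counted from the separated molecules, by 14.6 kcal/mol.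

The low modes can be handled another way, and that treatment brings a barrier of 29.6 kcal/mol at ωB97M-V/def2-TZVP//B3LYP-D3(BJ)/def2-SVP in the gas phase, in free energy (low modes after Grimme, 1 atm), above the separated molecules.

The standard state is the last setting to switch. For the harmonic treatment the switch brings a barrier of 27.5 kcal/mol at ωB97M-V/def2-TZVP//B3LYP-D3(BJ)/def2-SVP in the gas phase, in free energy (harmonic, 1 M), above the separated molecules. For the low modes after Grimme it brings a barrier of 27.7 kcal/mol at ωB97M-V/def2-TZVP//B3LYP-D3(BJ)/def2-SVP in the gas phase, in free energy (low modes after Grimme, 1 M), above the separated molecules.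

That leaves the far end of the path, the ring itself.

The step has a -39.6 kcal/mol reaction energy at ωB97M-V/def2-TZVP//B3LYP-D3(BJ)/def2-SVP in the gas phase, in electronic energy, between the minima at the two ends of the path.

It also has a -31.8 kcal/mol reaction energy at B3LYP-D3(BJ)/def2-SVP in the gas phase, in electronic energy, between the minima at the two ends of the path.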